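At what point of its path does the saddle point of the step `O=C/[CH:9]=[CH:6]/COC/[CH:1]=[CH:2]/[CH:4]=[CH2:7]>>O=C[C@@H:9]1[CH2:7][CH:4]=[CH:2][C@@H:1]2COC[C@H:6]21` lie, and where does that place the step among its like?

Two new bonds form, C7-C9 and C1-C6. No link between atoms is lost: the remaining changes are changes of order. C7-C4, C2-C1 and C9-C6 each drop to a single bond, and C4-C2 rises to a double bond.

As drawn, from left to right, this step is an intramolecular Diels-Alder reaction.

The reactant is a single open chain with three carbon-carbon double bonds and one carbon-oxygen double bond. At one end stands a terminal methylene carbon, C7, double-bonded to C4. C4 is singly bonded to C2, and C2 is double-bonded to C1, so C7, C4, C2 and C1 make up the diene. At the other end stands the aldehyde group, whose carbon is attached to C9, and C9 is double-bonded to C6. A tether of three atoms runs between C1 and C6: a methylene group, the ether oxygen and a second methylene group, with one methylene group on C1 and the other on C6.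

The groups on the reacting atoms can now be read off one by one. C7 bears two hydrogens and no other group. C4 and C2 bear one hydrogen each and are the inner atoms of the diene. C1 bears one hydrogen and one end of the tether, and C6 bears one hydrogen and the other end of the tether. C9 bears one hydrogen and the aldehyde group. The aldehyde group thus stands on the atom that bonds to the unsubstituted end of the diene, and the tether joins the two atoms of the other new bond.

The product is bicyclic: a six-membered carbocycle fused to a five-membered ring that holds the ether oxygen. The carbocycle runs through C9, C7, C4, C2, C1 and C6, and C1-C6 is the bond shared by the two rings. The aldehyde group stays on C9, next to C6. The remaining carbon-carbon double bond is C4-C2, with C2 next to C1. C9, C1 and C6 are stereocentres as drawn.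

Counted from the minimum at the reactant end of the path, the energies are electronic, at B3LYP-D3(BJ)/def2-SVP in the gas phase; how far a bond has come is measured by the share made of its change in Wiberg bond order from end to end of the path. The barrier comes to 15.1 kcal/mol, the reaction energy to -31.6 kcal/mol. The saddle point in numbers: C7-C9 2.40 Å (bond order 0.29) and C1-C6 2.07 Å (bond order 0.43). On the mean the two forming bonds have come 36% of their way at the saddle point; the 166 steps of its class computed alike show a median of 35%, eight of ten between 33% and 38%: this step lies inside that span. Up to a reaction energy of -36.3 kcal/mol, their median, these steps make up the more downhill half, with saddle points at a median of 34%; the other half at 37%: in this class the bonds have come less far at the saddle points of the more downhill steps; this step is of the less downhill half. Its class beside two others computed alike, in the order of their median reaction energies; each gives that median and the median of how far the bonds have come at the saddle points: this step's own class, 166 steps: -36.3 kcal/mol, 35%; 90 steps of the kind a [3,3]-sigmatropic rearrangement of an allylic imidate to an amide (the Overman type): -19.1 kcal/mol, 45%; 73 steps of the kind a 1,5-shift of an acyl group between the two oxygens of an enol ester of a 1,3-dicarbonyl compound: +0.3 kcal/mol, 50%. A next step of this step's class has 3 points to allow for around the class's median: eight of ten or more of its steps keep within that; less far the more downhill that next step is.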